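The bonds to be made and broken are named by the atom labels of the reaction as drawn, `C/[CH:9]=[N:8]\O.O=[CH:6][OH:3]>>C[CH:9]([N:8](O)[CH:6]=O)[OH:3]`. What changes in this step is this: a carbon-nitrogen bond forms, a carbon-oxygen bond forms, a carbon-oxygen bond breaks and a carbon-nitrogen double bond becomes a single bond; the class of this step holds steps that start from two molecules, taken from a public data set and computed anew, that share one pattern of such changes with it. Of a structure only the changing bonds, and which of them have an atom in common, decide on membership; 10 non-hydrogen atoms is the largest member's size. Acetaldehyde oxime supplies C9 and N8. C9 carries a methyl group and a hydrogen and is doubly bonded to N8, which carries a hydroxyl group. Formic acid supplies C6 and O3. C6 carries a hydrogen and a carbonyl oxygen, and O3 is the oxygen of its hydroxyl group, with a hydrogen of its own. C6-O3 breaks, and its two ends add across C9-N8, which drops to a single bond: N8-C6 forms at the nitrogen and C9-O3 forms at the carbon. At the saddle point the reacting atoms form a ring of four atoms, C9, N8, C6 and O3. What is new in the product is a hydroxyl group on C9, now a carbon with four single bonds, and a formyl group on N8, whose nitrogen now carries three single bonds: to C9, to C6 and to its hydroxyl oxygen. Counted from the separated molecules: electronic energies, gas phase, geometries from B3LYP-D3(BJ)/def2-SVP throughout. This step's barrier reads 49.2 kcal/mol at M06-2X/def2-TZVP and 47.0 kcal/mol at ωB97M-V/def2-TZVP, a move by -2.2 kcal/mol. The 70 steps of its class computed alike show -2.6 kcal/mol in the median for that change, eight of ten between -3.7 kcal/mol and -1.7 kcal/mol: this step lies inside that span. For a next step computed alike expect the barrier at ωB97M-V/def2-TZVP within 1.1 kcal/mol of its barrier at M06-2X/def2-TZVP plus the class's median: it held in eight of ten or more of these steps. This step's own barriers, 49.2 kcal/mol at M06-2X/def2-TZVP and 47.0 kcal/mol at ωB97M-V/def2-TZVP, differ by 2.2 kcal/mol; with the median added the sum reads 46.6 kcal/mol and misses by 0.4 kcal/mol: within the allowance. This step is one of the 70 steps counted.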